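We start with the ring in which the bonds change, and to see it we put the reaction on the board: `C/[N+:2]([O-:3])=[CH:9]/c1cccc(Cl)c1.C/[CH:5]=[CH:8]/C=O>>C[N:2]1[O:3][C@@H:8](C=O)[C@H:5](C)[C@H:9]1c1cccc(Cl)c1`. At the saddle point the reacting atoms form a ring of five atoms: O3, N2, C9, C5 and C8. The step drawn here, read from left to right, is a 1,3-dipolar cycloaddition of a nitrone to an alkene.

Let us walk around the drawn structures. In the left-hand molecule N2 carries the formal positive charge, O3 carries the formal negative charge, and N2 is double-bonded to C9, which bears the chlorinated benzene ring. In the alkene, C5 bears the methyl group and C8 bears the formyl group. C9-C5 forms, and O3-C8 forms. C9-N2 drops to a single bond, and C5-C8 drops to a single bond. The product holds a five-membered ring with no formal charges.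

We locate this saddle point, which is exo and has the formyl group s-cis to the reacting C5-C8 double bond, and the minima on both sides at B3LYP-D3(BJ)/def2-SVP. Then M06-2X/6-311+G(d,p) and ωB97M-V/def2-TZVP enter as single points on those geometries. How high is the barrier at each of the three levels? What is the reaction energy at each? And how far does each of the two single-point barriers lie from the barrier at the geometry's own level?

One convention comes before any number: unless something else is named, an energy here is an electronic energy at B3LYP-D3(BJ)/def2-SVP in the gas phase and a barrier is counted from the separated molecules. For the saddle point the calculation finds a barrier of 11.7 kcal/mol in electronic energy above the separated molecules at B3LYP-D3(BJ)/def2-SVP in the gas phase. The first set of single points brings a barrier of 16.4 kcal/mol in electronic energy above the separated molecules at M06-2X/6-311+G(d,p)//B3LYP-D3(BJ)/def2-SVP in the gas phase. The remaining set yields a barrier of 17.1 kcal/mol in electronic energy above the separated molecules at ωB97M-V/def2-TZVP//B3LYP-D3(BJ)/def2-SVP in the gas phase.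

Now we turn to the product side of the board. The optimised minima give a reaction energy that comes to -21.6 kcal/mol in electronic energy between the separate, relaxed molecules of the two sides at B3LYP-D3(BJ)/def2-SVP in the gas phase. The first set of single points brings a reaction energy that comes to -28.7 kcal/mol in electronic energy between the separate, relaxed molecules of the two sides at M06-2X/6-311+G(d,p)//B3LYP-D3(BJ)/def2-SVP in the gas phase. The remaining set yields a reaction energy that comes to -29.2 kcal/mol in electronic energy between the separate, relaxed molecules of the two sides at ωB97M-V/def2-TZVP//B3LYP-D3(BJ)/def2-SVP in the gas phase.

Back at the barrier, we take the shifts against the geometry's own level, in the order we have used so far. In electronic energy in the gas phase, the change from B3LYP-D3(BJ)/def2-SVP to M06-2X/6-311+G(d,p)//B3LYP-D3(BJ)/def2-SVP raises the barrier, counted from the separated molecules, by 4.7 kcal/mol. Then we write up the entry for the remaining level: in electronic energy in the gas phase, the change from B3LYP-D3(BJ)/def2-SVP to ωB97M-V/def2-TZVP//B3LYP-D3(BJ)/def2-SVP raises the barrier, counted from the separated molecules, by 5.4 kcal/mol.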